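`O=[c:6]1[o:7][c:5](-c2ccc(-c3ccccc3Cl)s2)[n:8][s:1]1`

C5-O7 and S1-C6 are the bonds to look at in `O=[c:6]1[o:7][c:5](-c2ccc(-c3ccccc3Cl)s2)[n:8][s:1]1>>O=[C:6]=[O:7].Clc1ccccc1-c1ccc([C:5]#[N+:8][S-:1])s1`. As drawn, from left to right, this step is a loss of carbon dioxide from a 1,3,4-oxathiazol-2-one to a nitrile sulfide. Both are ring bonds and both break, and the drawing shows no bond forming between atoms that were unbonded on the left. The left side is one molecule, built on a five-membered ring of two carbons, one oxygen, one nitrogen and one sulfur. C6 is the carbonyl carbon of that ring, with its carbonyl oxygen outside the ring and S1 and O7 as its ring neighbours. O7 links on to C5, C5 to N8, and N8 to S1. Outside the ring, C5 carries a thiophene, attached through a thiophene carbon next to the thiophene sulfur. The other carbon next to that sulfur carries a phenyl ring, and a chlorine stands on the phenyl carbon adjacent to that link.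

The right side is two separate molecules, and neither contains the starting ring. One is carbon dioxide, made up of C6, O7 and the former carbonyl oxygen; C6-O7 rises to a double bond. The other is the nitrile sulfide, an open chain of C5, N8 and S1 with the thiophene on C5. C5-N8 is drawn there as a triple bond. N8 bears a positive formal charge and S1 a negative one, and the molecule is neutral overall. S1 has two neighbours on the left, C6 and N8, and a single neighbour on the right, N8.

Reaction energies are differences between the separate, relaxed molecules of the two sides; one set of geometries, optimised at B3LYP-D3(BJ)/def2-SVP, serves both levels; all energies are electronic energies in the gas phase. From M06-2X/def2-TZVP to ωB97M-V/def2-TZVP this step's reaction energy goes from 17.1 kcal/mol to 22.1 kcal/mol; that is a shift of +5.0 kcal/mol. Within the class, over 261 counted steps, the median shift is +4.7 kcal/mol, with eight of ten between +4.4 kcal/mol and +5.0 kcal/mol; this step, one of those counted, lies at the upper end of that span. On a further step of the class, add 4.7 kcal/mol to its reaction energy at M06-2X/def2-TZVP to estimate the one at ωB97M-V/def2-TZVP, allowing 0.3 kcal/mol, as far as that span reaches from the median; such a margin covers the move from one level to the other and says nothing of the error left at the second. Applied to this step, the rule turns 17.1 kcal/mol into 21.8 kcal/mol (plus 4.7 kcal/mol), against 22.1 kcal/mol at ωB97M-V/def2-TZVP; the difference, 0.3 kcal/mol, is inside the margin.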